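`CC1(C)[CH:1]=[CH:8][CH:7]=[CH:3]1.C[C:6](c1ccccc1)=[S:5]`

Question: in the step below, which bonds are new and which are gone, and what does the calculation give for this step and for a further step of its class?

Next to the reacting ends C1 and C3 of the diene `CC1(C)[CH:1]=[CH:8][CH:7]=[CH:3]1` stands one ring carbon with two methyl groups; it links C1 to C3 in a five-membered ring of carbon atoms, and C1 and C3 each bear one hydrogen. In the partner `C[C:6](c1ccccc1)=[S:5]`, thioacetophenone, C6 bears a methyl group and a phenyl group and is double-bonded to the sulfur atom S5. The product is the bridged bicyclic sulfide `CC1(C)[C@@H:1]2[CH:8]=[CH:7][C@H:3]1[S:5][C@@:6]2(C)c1ccccc1`. The step drawn here, read from left to right, is a hetero-Diels-Alder reaction of a diene with a thiocarbonyl compound.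

The diene is drawn with the double bonds C1-C8 and C7-C3, joined by the single bond C8-C7. On the product side two bonds are new: C1-C6 joins one end of the diene to the thiocarbonyl carbon, and C3-S5 joins the other end to sulfur. No bond is gone outright. C1-C8 drops to a single bond, C7-C3 drops to a single bond, and C6-S5 drops to a single bond, while C8-C7 rises to a double bond. The new six-membered ring runs through C1, C8, C7, C3, S5 and C6, and the carbon with the two methyl groups bridges it between C1 and C3. C6 now carries the methyl group, the phenyl group, S5 and C1. C1, C3 and C6 are drawn with a defined configuration, as one stereoisomer.

All energies are electronic energies in the gas phase; the geometries come from B3LYP-D3(BJ)/def2-SVP and stay the same at both levels; reaction energies are differences between the separate, relaxed molecules of the two sides. At M06-2X/def2-TZVP this step's reaction energy is -18.0 kcal/mol; at ωB97M-V/def2-TZVP it is -22.3 kcal/mol, a shift of -4.3 kcal/mol. In this class, with 160 steps counted, the same change of level shifts the reaction energy by -2.8 kcal/mol in the median, by -4.3 kcal/mol to -1.4 kcal/mol in eight of ten; among those counted, this step lies at the lower end of that span. For a further step in this class, take 2.8 kcal/mol off the value at M06-2X/def2-TZVP, and the result estimates that step's reaction energy at ωB97M-V/def2-TZVP; 1.5 kcal/mol is the margin, as far as that span reaches from the median; that margin is on the change of level alone; in this class the margin exceeds half of the median shift (1.5 kcal/mol against 2.8 kcal/mol): eight of ten counted steps shift the same way, by anything from -4.3 kcal/mol to -1.4 kcal/mol, so the rule gives the direction rather than the size. On this step: -18.0 kcal/mol less 2.8 kcal/mol gives -20.8 kcal/mol; at ωB97M-V/def2-TZVP the calculation gives -22.3 kcal/mol; the difference, 1.5 kcal/mol, is inside the margin; the rule aside, 4.3 kcal/mol separates the value at M06-2X/def2-TZVP from the value at ωB97M-V/def2-TZVP.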